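`C=[C:5]1O[CH:9]=[CH:1][N:8]=[C:6]1C>>C=[C:5]1O[CH:9]1[CH:1]=[N+:8]=[C-:6]C` Which has come furthest at the transition state: the new bond between the ring carbon that bears the exocyclic methylene group and the oxygen-bound vinyl carbon, or the breaking bond between that same ring carbon and the methyl-bearing imine carbon? The reactant `C=[C:5]1O[CH:9]=[CH:1][N:8]=[C:6]1C` is drawn as a six-membered ring that holds one oxygen and one nitrogen; the product `C=[C:5]1O[CH:9]1[CH:1]=[N+:8]=[C-:6]C` is drawn as a three-membered oxygen ring with a chain of carbon, nitrogen and carbon attached. C5-C9 forms and C5-C6 breaks.

Bond by bond, the Wiberg order (IAO basis, at B3LYP-D3(BJ)/def2-SVP) at the reactant end of the path, then at the transition state, then at the product end: C5-C9 0.01, 0.82, 0.98; C5-C6 1.07, 0.36, 0.01; C6-N8 1.72, 1.85, 2.15; C9-C1 1.71, 1.17, 1.08; C1-N8 1.14, 1.44, 1.47. C5 is the ring carbon with the exocyclic methylene group, next to the oxygen, and both of these bonds end at it; among the bonds that form or break the one furthest along at the transition state is C5-C9, which forms, at 83% of its change in bond order; the one least far along is C5-C6, which breaks, at 66%. Over the bonds that form or break (C5-C9 and C5-C6), and not over those that only change their order, the synchronicity at the transition state comes to 0.89; at 1 all of them would have gone through the same share of their change in bond order. The transition state has a single imaginary frequency of 539i cm-1; of the stretching of the two forming and breaking bonds in that mode C5-C6 makes up the largest share, 90%.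

In e, and once more in the order reactant end of the path, transition state, product end, the labelled atoms bear these IAO charges, at B3LYP-D3(BJ)/def2-SVP: C6 0.15, 0.07, 0.01; C5 0.16, 0.16, 0.21; C9 0.05, 0.05, 0.03; C1 -0.11, -0.12, -0.18; N8 -0.27, -0.13, 0.02. N8 is the ring nitrogen, drawn as an imine nitrogen between C6 and C1 in the reactant and with a formal positive charge in the open chain of the product; among the labelled atoms N8 has become more positive by 0.14 e on the way to the transition state, more than any other. The Wiberg orders of an atom's own changing bonds, summed at the reactant end of the path, then at the transition state, then at the product end: N8 (C6-N8 and C1-N8): 2.86, 3.29, 3.62, with a value at the transition state that is neither its lowest nor its highest by as much as 0.10. For the contraction of the six-membered ring to the oxygen-containing three-membered ring the calculation gives a barrier in electronic energy above the minimum at the reactant end of the path at ωB97M-V/def2-TZVP//B3LYP-D3(BJ)/def2-SVP in the gas phase that comes to 91.2 kcal/mol.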